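`Cc1ccc([N:4]=[N+:1]=[N-:5])cc1.Br[C:6]#[CH:2]`

Start with what sits on the reacting atoms. In the azide, N4 carries a benzene ring with a methyl group at its far end, N1 is the central nitrogen and N5 is the free terminal nitrogen. In the alkyne, C6 carries a bromine and C2 carries a hydrogen. Here is the step as drawn: `Cc1ccc([N:4]=[N+:1]=[N-:5])cc1.Br[C:6]#[CH:2]>>Cc1ccc(-[n:4]2[n:1][n:5][cH:2][c:6]2Br)cc1`.

Which bonds must form? N4-C6 forms and N5-C2 forms, so the drawn product holds a ring of five atoms. In that ring the bromine on C6 stands right beside the ring-bearing N4.

As drawn, from left to right, this step is a 1,3-dipolar cycloaddition of an azide to an alkyne.

What would you forecast from these structures alone? The forecaster reasoned that the bromine would perturb the alkyne orbitals only slightly. It expected no strongly matched pair of partners. The alkyne would have to bend, and the azide would have to bend at N1. The forecaster also thought that the bromine near the aryl ring would add some cost.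

And the overall energy change? The forecaster reasoned that two pi bonds would give way to two new sigma bonds. It expected the new aromatic ring to add further stabilisation, and it thought that the bromine would remove little of that.

So how high is the barrier? First you need the convention: unless something else is named, an energy here is an electronic energy at ωB97M-V/def2-TZVP on geometries from B3LYP-D3(BJ)/def2-SVP in the gas phase and a barrier is counted from the complex of the two partners. The calculation gives a barrier that comes to 24.2 kcal/mol in electronic energy above the complex of the two partners at ωB97M-V/def2-TZVP//B3LYP-D3(BJ)/def2-SVP in the gas phase.

The blind forecast of 25.0 kcal/mol for the barrier in electronic energy above the complex of the two partners at ωB97M-V/def2-TZVP//B3LYP-D3(BJ)/def2-SVP in the gas phase proved 0.8 kcal/mol too high, which counts as a hit.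

Now walk through the kinds of energy for this same saddle point. What happens when you include zero-point energy? You arrive at a barrier that comes to 24.1 kcal/mol in electronic energy with zero-point energy above the complex of the two partners at ωB97M-V/def2-TZVP//B3LYP-D3(BJ)/def2-SVP in the gas phase. Pass on to enthalpy, and the step has a barrier that comes to 23.2 kcal/mol in enthalpy above the complex of the two partners at ωB97M-V/def2-TZVP//B3LYP-D3(BJ)/def2-SVP in the gas phase. Free energy comes next, and here you find a barrier that comes to 25.7 kcal/mol in free energy (harmonic, 1 atm) above the complex of the two partners at ωB97M-V/def2-TZVP//B3LYP-D3(BJ)/def2-SVP in the gas phase. Change the treatment of the low modes, and the figure becomes a barrier that comes to 25.1 kcal/mol in free energy (low modes after Grimme, 1 atm) above the complex of the two partners at ωB97M-V/def2-TZVP//B3LYP-D3(BJ)/def2-SVP in the gas phase.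

What remains? The standard state remains: for a free energy of dissolved species, it is the fixed reference concentration to which every species is referred, in place of a fixed gas pressure. With that reference, the harmonic treatment yields a barrier that comes to 25.7 kcal/mol in free energy (harmonic, 1 M) above the complex of the two partners at ωB97M-V/def2-TZVP//B3LYP-D3(BJ)/def2-SVP in the gas phase. The treatment of the low modes from before yields a barrier that comes to 25.1 kcal/mol in free energy (low modes after Grimme, 1 M) above the complex of the two partners at ωB97M-V/def2-TZVP//B3LYP-D3(BJ)/def2-SVP in the gas phase.

Where does the step lead? The path closes on a -67.0 kcal/mol reaction energy in electronic energy between the minima at the two ends of the path at B3LYP-D3(BJ)/def2-SVP in the gas phase. The final energies give a -69.7 kcal/mol reaction energy in electronic energy between the minima at the two ends of the path at ωB97M-V/def2-TZVP//B3LYP-D3(BJ)/def2-SVP in the gas phase.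

The blind forecast of -62.0 kcal/mol for the reaction energy in electronic energy between the minima at the two ends of the path at ωB97M-V/def2-TZVP//B3LYP-D3(BJ)/def2-SVP in the gas phase proved 7.7 kcal/mol too high.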